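Question: how high is the barrier of the rearrangement `CCC/[CH:2]=[CH:4]/[CH2:5][O:8][C:7](C)=[CH2:9]>>CCC[C@@H:2]([CH2:9][C:7](C)=[O:8])[CH:4]=[CH2:5]`, and how does the number differ among the levels applied to its saddle point?

Answer. The bonds change within a chain of six atoms: C9, C7, O8, C5, C4 and C2. In the reactant `CCC/[CH:2]=[CH:4]/[CH2:5][O:8][C:7](C)=[CH2:9]` these atoms lie in an open chain. C9 is the methylene end of a double bond to C7. C7 also bears a methyl group and is joined to O8. O8 is joined to the methylene carbon C5, and C5 is joined to C4, which is doubly bonded to C2, the carbon that bears the propyl group. To reach the product `CCC[C@@H:2]([CH2:9][C:7](C)=[O:8])[CH:4]=[CH2:5]`, the two ends of the chain must meet. C9-C2 forms. O8-C5 breaks. The four bonds between them exchange their character. C7-O8 rises to a double bond, which gives the ketone. C5-C4 rises to a double bond, which gives the vinyl group. C9-C7 drops to a single bond. C4-C2 drops to a single bond. C2 becomes a stereocentre in the product.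

At the saddle point the reacting atoms form a ring of six atoms, and the optimised structure has this ring in the boat shape.

What does it cost to reach this ring from the open chain? For the energies a convention is needed: the level is B3LYP-D3(BJ)/def2-SVP in the gas phase and the energies are given in electronic energy, unless something else is named; a barrier is counted from the reactant at its lowest located minimum. With the geometry's own level the climb comes out as a 29.9 kcal/mol barrier in electronic energy above the reactant at its lowest located minimum at B3LYP-D3(BJ)/def2-SVP in the gas phase. How does the product stand against the reactant? The calculation finds a reaction energy of -17.4 kcal/mol in electronic energy between the separate, relaxed molecules of the two sides at B3LYP-D3(BJ)/def2-SVP in the gas phase.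

The saddle point and the minima on both sides are kept as optimised, and each further level is a single point on them. What does the second basis set give with the name of the functional unchanged? The result is a 28.3 kcal/mol barrier in electronic energy above the reactant at its lowest located minimum at B3LYP-D3(BJ)/def2-TZVP//B3LYP-D3(BJ)/def2-SVP in the gas phase. As for the shift, going from B3LYP-D3(BJ)/def2-SVP to B3LYP-D3(BJ)/def2-TZVP//B3LYP-D3(BJ)/def2-SVP, in electronic energy in the gas phase, lowers the barrier, counted from the reactant at its lowest located minimum, by 1.7 kcal/mol. For the two sides of the reaction this level yields a reaction energy of -17.3 kcal/mol in electronic energy between the separate, relaxed molecules of the two sides at B3LYP-D3(BJ)/def2-TZVP//B3LYP-D3(BJ)/def2-SVP in the gas phase.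

What does the third level give? Its single points lead to a 36.8 kcal/mol barrier in electronic energy above the reactant at its lowest located minimum at M06-2X/6-31G(d)//B3LYP-D3(BJ)/def2-SVP in the gas phase. Against the geometry's own level, going from B3LYP-D3(BJ)/def2-SVP to M06-2X/6-31G(d)//B3LYP-D3(BJ)/def2-SVP, in electronic energy in the gas phase, raises the barrier, counted from the reactant at its lowest located minimum, by 6.8 kcal/mol. The two sides of the reaction are then separated by a reaction energy of -17.3 kcal/mol in electronic energy between the separate, relaxed molecules of the two sides at M06-2X/6-31G(d)//B3LYP-D3(BJ)/def2-SVP in the gas phase.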